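Question: for the step `N[C:5](C(=O)O)([OH:1])[CH:9]=[C:8]=[O:6]>>N/[C:5](C(=O)O)=[CH:9]/[C:8](=[O:6])[OH:1]`, how far does the barrier move when the stationary points are kept and only the level of theory is changed?

Answer. The bond C8-O1 forms and the bond C5-O1 breaks. The hydroxyl oxygen O1 leaves the carbon C5, which also carries the amino group and a carboxylic acid group, and it arrives at C8, the central carbon of the ketene unit made up of C9, C8 and O6. The bond C8-C9 drops to a single bond, and C5-C9 rises to a double bond. In the reactant `N[C:5]([OH:1])([CH:9]=[C:8]=[O:6])C(=O)O` the atoms C5, C9 and C8 stand in a chain, so O1 travels from one end of that chain to the other; the product `N/[C:5](=[CH:9]/[C:8](=[O:6])[OH:1])C(=O)O` holds a second carboxylic acid group at C8. At the saddle point the reacting atoms O1, C5, C9 and C8 form a ring of four atoms. The saddle point and the minima on both sides were optimised at B3LYP-D3(BJ)/def2-SVP in the gas phase.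

Three things are open. What does the dispersion term do to the barrier? What does each of the two other levels do to it? How high is the barrier at each level?

As a convention, energies are given in electronic energy at B3LYP-D3(BJ)/def2-SVP in the gas phase, unless something else is named, and a barrier is counted from the minimum at the reactant end of the path.

On the dispersion term: at B3LYP-D3(BJ)/def2-SVP, in electronic energy, the D3(BJ) dispersion term moves the barrier, counted from the minimum at the reactant end of the path, by 0.1 kcal/mol, which counts as about the same. Next comes the second level: in electronic energy in the gas phase, the change from B3LYP-D3(BJ)/def2-SVP to M06-2X/def2-TZVP//B3LYP-D3(BJ)/def2-SVP raises the barrier, counted from the minimum at the reactant end of the path, by 7.6 kcal/mol. For the third level, in electronic energy in the gas phase, the change from B3LYP-D3(BJ)/def2-SVP to ωB97M-V/def2-TZVP//B3LYP-D3(BJ)/def2-SVP raises the barrier, counted from the minimum at the reactant end of the path, by 4.3 kcal/mol.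

Now the barriers themselves, in the same order of levels. The optimisation level itself yields a barrier of 21.6 kcal/mol in electronic energy above the minimum at the reactant end of the path at B3LYP-D3(BJ)/def2-SVP in the gas phase. With the dispersion term left out, the calculation finds a barrier of 21.7 kcal/mol in electronic energy above the minimum at the reactant end of the path at B3LYP/def2-SVP//B3LYP-D3(BJ)/def2-SVP in the gas phase. The next single points give a barrier of 29.2 kcal/mol in electronic energy above the minimum at the reactant end of the path at M06-2X/def2-TZVP//B3LYP-D3(BJ)/def2-SVP in the gas phase. The remaining single points lead to a barrier of 26.0 kcal/mol in electronic energy above the minimum at the reactant end of the path at ωB97M-V/def2-TZVP//B3LYP-D3(BJ)/def2-SVP in the gas phase.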